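Notes to self on this one. What the forecaster could see: the structures, which bonds change, the level of theory, the medium, and what was being asked. What it could not see: a single number from the calculation.

The step as drawn: `C[O:3][CH2:6][C@@H:7](C)[NH:9]N>>C[O:3][C@@H:7](C)[CH2:6][NH:9]N`. Read it from the left. O3 carries a methyl group and is bonded to C6, a methylene carbon. C7 is the neighbouring carbon, and it bears a methyl group, a hydrogen and N9, the inner nitrogen of the hydrazino group. On the right, O3 is bonded to C7 and N9 to C6. The carbon skeleton stays whole, and the two heteroatoms trade places across it. So C6-O3 and C7-N9 break while C6-N9 and C7-O3 form. The transition state has the reacting atoms in a ring of four atoms: C6, C7, O3 and N9.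

The forecaster pictured this as one concerted event, with both heteroatoms migrating together. Two sigma bonds would have to pass each other over the same two-carbon framework, and the forecaster reasoned that the electron count of the cyclic array would be unfavourable for a suprafacial exchange. The forecaster judged that nothing here would soften that cost. A simple alkoxy group and a simple hydrazinyl group should bring neither a charge nor a strongly polarising substituent. The forecaster reasoned that a plain saturated chain would offer no help, and that the gas phase would leave any charge separation unstabilised. The forecaster expected a barrier typical of an intact four-centre exchange.

For the shape of the saddle point, the forecaster reasoned that the methoxy group would move from a primary to a secondary carbon while the hydrazino group would do the reverse. Those two moves should offset each other. With that balance and a symmetric-looking array, the forecaster concluded that the transition state would lie central between reactant and product. Both heteroatoms should bridge the two carbons at stretched distances. The forecaster expected C7-N9 and C7-O3 to reach similar lengths, and C7-O3 should be marginally the shorter of the two because oxygen would be slightly smaller.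

Now the computed structures. The optimised transition state has a single imaginary frequency of 566i cm-1. One convention before any energy: barriers are counted from the minimum at the reactant end of the path; unless something else is named they are given in electronic energy, in the gas phase, at ωB97M-V/def2-TZVP//B3LYP-D3(BJ)/def2-SVP. For the climb out of `COC[C@@H](C)NN`, the calculation gives a barrier in electronic energy above the minimum at the reactant end of the path at ωB97M-V/def2-TZVP//B3LYP-D3(BJ)/def2-SVP in the gas phase that comes to 83.2 kcal/mol. The blind forecast of 58.0 kcal/mol for the barrier in electronic energy above the minimum at the reactant end of the path at ωB97M-V/def2-TZVP//B3LYP-D3(BJ)/def2-SVP in the gas phase came out 25.2 kcal/mol too low.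

Next the geometry. Start at C7 with the bond being lost. The optimised structures have C7-N9 measuring 1.46 Å at the reactant end of the path and C7-N9 measuring 1.65 Å at the transition state. The forecast of 2.05 Å for C7-N9 came out 0.40 Å too long.

The same carbon takes up O3 in a new bond. Here the path has C7-O3 measuring 2.31 Å, set against C7-O3 measuring 1.42 Å at the product end of the path. The blind forecast of 2.00 Å for C7-O3 at the transition state came out 0.31 Å too short.

O3 also has its old partner to keep in view, with C6-O3 measuring 1.41 Å at the reactant end of the path and C6-O3 measuring 2.30 Å at the transition state. C7-O3 at the transition state, 2.31 Å, and C6-O3, 2.30 Å, are about the same. The remaining bond, on the nitrogen side, comes out with C6-N9 measuring 1.61 Å at the transition state, set against C6-N9 measuring 1.45 Å at the product end of the path.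

How far has each bond come? For that question, by bond order is meant the Wiberg bond order in the IAO basis, by charge the IAO charge, at B3LYP-D3(BJ)/def2-SVP. The two bonds to oxygen stand at a C7-O3 bond order of 0.12 at the transition state and a C6-O3 bond order of 0.13. The two bonds to nitrogen stand at a C6-N9 bond order of 0.74 and a C7-N9 bond order of 0.69. The oxygen atom carries O3 with a charge of -0.39 e at the reactant end of the path and O3 with a charge of -0.73 e at the transition state. The nitrogen atom carries N9 with a charge of -0.31 e at the reactant end of the path and N9 with a charge of -0.15 e at the transition state. In terms of progress, C6-N9 has made 72% of its change in bond order, and C7-N9 has made 32% of its change in bond order. On the oxygen side, C7-O3 has made 10% of its change in bond order, and C6-O3 has made 89% of its change in bond order. On average the four forming and breaking bonds stand at 51% of their change in bond order. The blind forecast that the transition state would be central holds: the saddle point is central.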